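`CC(=O)[N-:7][N+:1](C)=[CH2:5].C[C:3](C)=[CH2:2]`

Notes for later me, starting with what sits on the reacting atoms: an acetyl group on N7, a methyl group on N1, two methyl groups on C3, and hydrogens alone on the methylene carbons C5 and C2. The step as drawn: `CC(=O)[N-:7][N+:1](C)=[CH2:5].C[C:3](C)=[CH2:2]>>CC(=O)[N:7]1[N:1](C)[CH2:5][C:3](C)(C)[CH2:2]1`. As drawn, from left to right, this step is a 1,3-dipolar cycloaddition of an azomethine imine to an alkene. In the azomethine imine `[CH2:5]=[N+:1](C)[N-:7]C(C)=O`, N7 carries the formal negative charge and N1 the formal positive one, and N1 is double-bonded to C5. The alkene `[CH2:2]=[C:3](C)C` has its double bond between C3 and C2. Two bonds form. C5-C3 joins the methylene carbon of the azomethine imine to the dimethyl-substituted alkene carbon, and N7-C2 joins the acetyl-bearing nitrogen to the methylene carbon of the alkene. C5-N1 drops to a single bond, and C3-C2 drops to a single bond. New in the product `CC(=O)[N:7]1[CH2:2][C:3](C)(C)[CH2:5][N:1]1C` is a five-membered ring of N7, N1, C5, C3 and C2, with both formal charges gone. C3 is now a quaternary ring carbon bearing the two methyl groups. The two barriers are taken from the separated molecules; one level serves throughout, B3LYP-D3(BJ)/def2-SVP in the gas phase, for geometries and harmonic frequencies too; in this class two molecules meet at the saddle point. Zero-point energy is what a molecule's vibrations keep at absolute zero; a barrier takes in its change from starting point to saddle point. This step's barrier goes from 10.1 kcal/mol in electronic energy to 11.5 kcal/mol with zero-point energy: by +1.4 kcal/mol. Counted over 101 of the class's steps, the correction has a median of +1.5 kcal/mol; the middle four fifths reach from +1.2 kcal/mol to +1.7 kcal/mol; the step told here lies inside that range. On a further step of the class add 1.5 kcal/mol to the electronic barrier and keep a margin of 0.3 kcal/mol: that held in at least four of five counted steps. On this step the rule predicts 11.6 kcal/mol, the calculation finds 11.5 kcal/mol, 0.1 kcal/mol away, inside the margin.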